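Which way round can this nitrile ylide add to a fluorinated alkene, and how high is the barrier each way?

Begin with the molecules as drawn. One is `[CH:3]#[N+:1][CH2-:4]`, a chain of three heavy atoms. C3 carries a single hydrogen and is triply bonded to N1, which bears the positive charge. C4 is a methylene end and bears the negative charge. The other is `C/[CH:9]=[CH:2]\C(F)(F)F`, an alkene whose double bond joins C9 and C2. C9 carries a methyl group, C2 carries a trifluoromethyl group, and the two groups stand cis as drawn.

C3 and C4 must each bond to one alkene carbon, and there are two ways to pair them. Path 1 is `[CH:3]#[N+:1][CH2-:4].C/[CH:9]=[CH:2]\C(F)(F)F>>C[C@H:9]1[CH:3]=[N:1][CH2:4][C@H:2]1C(F)(F)F`: C3-C9 forms and C4-C2 forms, which puts the trifluoromethyl group on the ring carbon beside the methylene C4. Path 2 is `[CH:3]#[N+:1][CH2-:4].C/[CH:9]=[CH:2]\C(F)(F)F>>C[C@H:9]1[CH2:4][N:1]=[CH:3][C@H:2]1C(F)(F)F`: C3-C2 forms and C4-C9 forms, which puts that group on the ring carbon beside C3. On either path C9-C2 drops to a single bond. Each product is a ring of five atoms with a carbon-nitrogen double bond in it.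

The forecaster reasoned, probably mistakenly, that the reactivity of the ylide would be concentrated on the methylene end C4; in a simple nitrile ylide the nitrile carbon is usually the more nucleophilic end. On the same probably mistaken premise, the forecaster thought that the nitrile carbon C3 would be much less nucleophilic. It argued that the trifluoromethyl group would polarise the double bond and make C9 the electrophilic site. It reasoned that negative charge developing on C2 would be stabilised by the fluorines. C4 should then attack C9, and C3 should close onto C2. The forecaster argued as well that the trifluoromethyl group would sit best beside the thin linear C3, away from the two hydrogens of C4. The forecaster expected that path 2 would have the lower barrier, and it guessed a definite size for the gap.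

Unless the sentence names something else, read every energy as electronic energy at ωB97M-V/def2-TZVP on geometries from B3LYP-D3(BJ)/def2-SVP in the gas phase and every barrier as measured from the separated molecules. The blind forecast that path 2 would have the lower barrier does not hold: the barrier in electronic energy above the separated molecules at ωB97M-V/def2-TZVP//B3LYP-D3(BJ)/def2-SVP in the gas phase on path 2, 5.1 kcal/mol, is higher than that on path 1, 3.8 kcal/mol. On the size of the gap, the blind forecast of 1.5 kcal/mol for the gap by which path 2 would lie below the other, both barriers taken in electronic energy above the separated molecules at ωB97M-V/def2-TZVP//B3LYP-D3(BJ)/def2-SVP in the gas phase, came out 2.8 kcal/mol too large.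

Now let us walk along each path to its saddle point, beginning with path 1. The optimised structure has C3-C9 at 2.35 Å and C4-C2 at 2.56 Å at the transition state of path 1. To follow the new bonds we need one more convention: by bond order is meant the Wiberg bond order in the IAO basis, at B3LYP-D3(BJ)/def2-SVP. In those terms, C3-C9 has made 25% of its change in bond order at the transition state of path 1, while C4-C2 has made 20% of its change in bond order.

Path 2 comes next. Its optimised structure has C3-C2 at 2.43 Å and C4-C9 at 2.47 Å at the transition state of path 2. Here C3-C2 has made 22% of its change in bond order, and C4-C9 has made 24% of its change in bond order. Read as a pair, at the transition state of path 2, C4-C9 and C3-C2 are about equally far along. For the position of the saddle points along their paths, the transition state is early in both paths.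

Now put the two paths side by side. In the calculation, the barrier in electronic energy above the separated molecules at ωB97M-V/def2-TZVP//B3LYP-D3(BJ)/def2-SVP in the gas phase of path 2 lies 1.3 kcal/mol above that of path 1. Path 1 is favoured over path 2, of the paths computed.

What separates the two structures? Within each pair of new bonds, C4-C2 at the transition state of path 1, 2.56 Å, is longer than C3-C9, 2.35 Å, and C3-C2 at the transition state of path 2, 2.43 Å, is shorter than C4-C9, 2.47 Å. On the product side, the reaction energy in electronic energy between the separate, relaxed molecules of the two sides at ωB97M-V/def2-TZVP//B3LYP-D3(BJ)/def2-SVP in the gas phase on path 1, -77.8 kcal/mol, and that on path 2, -76.9 kcal/mol, are about the same. Finally, the barrier in electronic energy above the separated molecules at B3LYP-D3(BJ)/def2-SVP in the gas phase on path 1, 0.6 kcal/mol, is lower than that on path 2, 1.8 kcal/mol.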